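`C[C:2](C)=[S+:9][O-:5].C[C:7]#[C:8]c1ccccc1F`

Which bonds have to be made and broken among C2, S9, O5, C7 and C8? The step as drawn is `C[C:2](C)=[S+:9][O-:5].C[C:7]#[C:8]c1ccccc1F>>C[C:2]1(C)[S:9][O:5][C:8](c2ccccc2F)=[C:7]1C`.

The step drawn here, read from left to right, is a 1,3-dipolar cycloaddition of a sulfine (a thiocarbonyl oxide) to an alkyne.

What are the two molecules? One is `C[C:2](C)=[S+:9][O-:5]`. Its carbon C2 bears two methyl groups and a double bond to S9. S9 carries a formal positive charge and a single bond to O5, and O5 carries a formal negative charge. The other is `C[C:7]#[C:8]c1ccccc1F`. Its triple bond joins C7 to C8. C7 bears a methyl group. C8 bears a phenyl ring of six carbons, with a fluorine on the ring carbon next to the one bonded to C8.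

Which bonds are new? Two bonds form. C2-C7 forms between the methyl-bearing carbon of the sulfine and the methyl-bearing carbon of the alkyne. O5-C8 forms between the oxygen of the sulfine and the aryl-bearing carbon of the alkyne. As drawn, no bond between these atoms is lost outright.

Which drawn bonds change their order? C2-S9 drops to a single bond. C7-C8 drops to a double bond.

What do the reacting atoms form at the saddle point? They form a ring of five atoms.

What is new in the product, `C[C:7]1=[C:8](c2ccccc2F)[O:5][S:9][C:2]1(C)C`? A five-membered ring closes, running from C2 through S9, O5, C8 and C7 back to C2. C2 now has four single bonds, two of them to its methyl groups. C8 now bears oxygen beside its aryl ring, and the formal charges on S9 and O5 are gone.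

Counted from the separated molecules; in this class two molecules meet at the saddle point; all at B3LYP-D3(BJ)/def2-SVP, geometries and harmonic frequencies too, as ideal gases at 298.15 K and 1 atm each. From electronic to Gibbs free energy a barrier adds three changes: zero-point energy, thermal enthalpy, and entropy times minus the temperature. In electronic energy 16.1 kcal/mol, in free energy 30.6 kcal/mol: this reaction's correction comes to +14.5 kcal/mol. Two molecules become one unit at the saddle point, so free motion turns into vibration: the entropy term alone comes to +14.0 kcal/mol. Over 615 counted reactions of the class: a median of +13.8 kcal/mol, +12.6 kcal/mol to +15.3 kcal/mol for four in five; here it lies inside that range. What to try on a further reaction of the class: add 13.8 kcal/mol, allow a margin of 1.5 kcal/mol; at least four cases in five stayed inside that. Here: 29.9 kcal/mol by the sum, 30.6 kcal/mol by the calculation: 0.7 kcal/mol apart, inside the margin.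

How often such an estimate holds was counted on some computed cases of the class; for further cases it may hold less often.

Oxidised sulfur needs a larger basis than def2-SVP. B3LYP-D3(BJ)/def2-SVP puts this step's electronic barrier too low: on the same geometries ωB97M-V/def2-TZVP gives 26.1 kcal/mol.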